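The question is how high the barrier of this step is and how long the forming bonds are at the transition state. The drawn reaction is `[CH:6]#[C:3]c1n(c2c(n1)c(N)ncn2)[C@H]1[C@@H]([C@H](O)[C@H](O1)CO)O.c1c(ccc(C[N:8]=[N+:9]=[N-:2])c1)F>>c1cc(C[n:8]2[c:3]([cH:6][n:2][n:9]2)-c2n([C@H]3[C@H](O)[C@H](O)[C@@H](CO)O3)c3c(c(N)ncn3)n2)ccc1F`. On the left, the substrate carries an alkyne on a fused ring system that also bears a sugar. C3 is the alkyne carbon joined to the ring system, and C6 is the terminal alkyne carbon with its hydrogen. The fluorobenzyl azide has a chain of three nitrogens joined to the benzyl carbon through N8, with N9 in the middle and N2 outermost. On the right, C6-N2 forms and C3-N8 forms. The product holds a new five-membered ring, with the fluorobenzyl group and the fused ring system on neighbouring ring atoms. As drawn, the step is a cycloaddition of an azide to a terminal alkyne that gives the 1,5-triazole.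

The forecaster was shown the drawings, the changing bonds, the method and the questions, but no number. The forecaster reasoned that the main cost would be bending the azide and the alkyne away from linearity. It expected the forming bonds to repay this only in part. The electron-poor ring system should make the alkyne a somewhat better acceptor, and that should lower the barrier slightly. Some contact between the partners would be lost at the saddle point. Contact between the benzyl group and the ring system should add a further penalty. The forecaster reasoned that the ring system would polarise the alkyne and make C6 the more electrophilic carbon. C6 should also be the more accessible carbon, so C6-N2 should be the shorter forming bond. The forecaster expected C3-N8 to be the longer one, since it would join two substituted centres.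

The neural network potential OrbMol v2 supplied both geometries and energies. The potential aims to copy ωB97M-V/def2-TZVPD. A small network taught on related steps at the potential's target DFT level corrected geometries and energies alike. Barriers count from the partners' complex, as gas-phase electronic energy. The calculation returns a 22.5 kcal/mol barrier. The blind forecast of 21.0 kcal/mol for the barrier was 1.5 kcal/mol too low. For the whole step there is a -68.7 kcal/mol reaction energy, between the two end minima. Just one starting conformer and arrangement of the partners was followed.

Now the bonds. The charges and the Wiberg bond orders were computed with GFN2-xTB. The new bonds stand at a C6-N2 bond order of 0.32 at the saddle point and a C3-N8 bond order of 0.22. The bonds of the alkyne and the azide show a C6-C3 bond order of 2.51, an N8-N9 bond order of 1.51 and an N9-N2 bond order of 2.01. The new ring carries C6-N2 of length 1.35 Å in the path's last minimum and a C3-N8 distance of 1.36 Å at the product end of the path.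

The optimised geometry of the saddle point answers the question on the lengths. It has C6-N2 at 2.06 Å in the transition state. The forecast of 2.05 Å for C6-N2 came out 0.01 Å too short. Its other forming bond shows C3-N8 of length 2.18 Å in the transition state. The guess of 2.27 Å for C3-N8 was 0.09 Å too long.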